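`C[Si](C)(C)[C@@H:4]1[C:8](=O)[CH:6]=[C:9]1F>>C[Si](C)(C)/[CH:4]=[C:9](\F)[CH:6]=[C:8]=O`

`C[Si](C)(C)[C@@H:4]1[C:8](=O)[CH:6]=[C:9]1C(F)F>>C[Si](C)(C)/[CH:4]=[C:9](\C(F)F)[CH:6]=[C:8]=O`

As drawn, from left to right, either reaction is an electrocyclic ring opening of a cyclobutenone to a vinylketene.

The single change between the two structures is the group on C9: a fluorine atom in the fluoro member, a difluoromethyl group in the difluoromethyl member. Each reactant is a four-membered carbocycle carrying a ketone, a ring double bond and a trimethylsilyl group. The ring atoms run C4, C8, C6, C9 and back to C4. C4 bears the trimethylsilyl group and one hydrogen, C8 is the carbonyl carbon, and C6 bears one hydrogen and is doubly bonded to C9. In both reactions C8-C4 breaks, which opens the ring, and no bond forms between atoms that were unbonded. C8-C6 rises to a double bond, C9-C4 rises to a double bond, and C6-C9 drops to a single bond. The changed group thus sits on an atom outside the breaking bond, directly next to C4, one end of that bond. Each product is an open-chain vinylketene. C8 is doubly bonded to its oxygen and to C6, C6 is singly bonded to C9, and C9 is doubly bonded to C4, which keeps the trimethylsilyl group and its hydrogen. The fluorine atom or the difluoromethyl group remains on C9.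

No structure is optimised anew in the solvent model: the geometries are the gas-phase ones; both members' barriers are counted from the reactant at its lowest located minimum; which barrier is the lower is said only for gaps over 1.0 kcal/mol; the kind of energy and the level stay the same throughout: electronic energy, at B3LYP-D3(BJ)/def2-SVP.

In the gas phase, the fluoro member has a barrier of 20.8 kcal/mol and the difluoromethyl member one of 26.1 kcal/mol: the two lie 5.3 kcal/mol apart, and the fluoro member has the lower barrier.

In a conductor-like polarizable continuum model of acetonitrile one finds a barrier of 22.4 kcal/mol for the fluoro member and of 27.0 kcal/mol for the difluoromethyl member; between the two lies a gap of 4.6 kcal/mol, the fluoro member being the lower.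

From the gas phase to the conductor-like model of acetonitrile the fluoro member's barrier moves by +1.6 kcal/mol and the difluoromethyl member's by +0.9 kcal/mol; the gap between the two, counted as the difluoromethyl member's barrier less the fluoro member's, changes from +5.3 kcal/mol to +4.6 kcal/mol, by 0.7 kcal/mol.

For the 350 pairs counted in this class, which 307 reactions make up, a single barrier moves by a median of 1.4 kcal/mol, the gap of a pair by a median of 0.4 kcal/mol, signs left aside; eight of ten gaps stay within 0.7 kcal/mol; counted over the 237 pairs whose gap is called in the gas phase: the same order in the conductor-like model of acetonitrile in 213, the other order in none, too close to call in 24; the count takes in this pair too.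

If a further pair of this class is in question, the gap in the gas phase carries over to the conductor-like model of acetonitrile as it is, within 0.7 kcal/mol in eight cases of ten; a barrier by itself moves by 1.4 kcal/mol in the median, at least twice as far as a gap (0.4 kcal/mol); these numbers leave aside how near the continuum model comes to the truth.

This pair's own move of the gap, 0.7 kcal/mol, lies within the 0.7 kcal/mol that covers eight cases of ten; the order of the two holds, with the fluoro member the lower in the gas phase as in the conductor-like model of acetonitrile.

How often such an estimate holds was counted on some computed cases of the class; for further cases it may hold less often.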